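The cyanomethyl member: `CO[C:1](=O)[C@@:8]1(C)[CH:5]=[CH:2][CH:6]=[C:4]1CC#N>>CO[C:1](=O)[C@@H:5]1[C:8](C)=[C:4](CC#N)[CH:6]=[CH:2]1`. The isopropoxy member: `CO[C:1](=O)[C@@:8]1(C)[CH:5]=[CH:2][CH:6]=[C:4]1OC(C)C>>CO[C:1](=O)[C@@H:5]1[C:8](C)=[C:4](OC(C)C)[CH:6]=[CH:2]1`. Taken from left to right as drawn, the one reaction is a [1,5]-sigmatropic shift of an acyl group around a cyclopentadiene ring and so is the other.

Both reactions are built on the same five-membered carbon ring of C8, C5, C2, C6 and C4, and in both the left-hand side carries a methyl group and a methyl ester group on C8, with C1 as the carbonyl carbon of the ester. On the right-hand side of each, the ester group stands on C5, beside that atom's hydrogen, and C8 bears the methyl group alone. The bond C1-C5 forms and C1-C8 breaks. Within the ring, C8-C4 and C2-C6 rise to double bonds, while C5-C2 and C6-C4 drop to single bonds. The one group that is changed stands on C4: the cyanomethyl member has a methylene carbon there that carries a cyano group, and the isopropoxy member has an oxygen that carries an isopropyl group. On both sides this group stands on an atom whose two ring bonds change order, and on neither end of C1-C5 or C1-C8. On the left-hand side C4 is next to C8, which is bonded to C1; on the right-hand side C1 is bonded to C5, and C8 stands between C5 and C4.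

For both members the reaction energy is taken between the reactant and the product, each at its lowest located minimum, right-hand side less left-hand side; the same structures, those optimised at B3LYP-D3(BJ)/def2-SVP, are used at both levels; which member has the lower, that is the more negative, reaction energy is said only for differences above 1.0 kcal/mol; the reaction energies compared are electronic ones, for the gas phase. At B3LYP/def2-SVP the reaction energy of the cyanomethyl member is -2.8 kcal/mol and that of the isopropoxy member -0.9 kcal/mol, so that the cyanomethyl member lies 1.9 kcal/mol lower. The cyanomethyl member's reaction energy at B3LYP-D3(BJ)/def2-SVP amounts to -1.3 kcal/mol, the isopropoxy member's to -0.2 kcal/mol; the cyanomethyl member's reaction energy is the lower of the two, by 1.1 kcal/mol. The difference, the isopropoxy member's reaction energy less the cyanomethyl member's, is what a formal exchange would cost or give: the isopropoxy member's reaction forwards together with the cyanomethyl member's backwards. The step from B3LYP/def2-SVP to B3LYP-D3(BJ)/def2-SVP changes the reaction energy of the cyanomethyl member by +1.5 kcal/mol and that of the isopropoxy member by +0.7 kcal/mol: the difference goes from +1.9 kcal/mol to +1.1 kcal/mol, a change of 0.8 kcal/mol. The count for this class covers 155 pairs built from 129 reactions: 0.3 kcal/mol is the median size of a difference's change, 0.9 kcal/mol that of a reaction energy's shift; in eight pairs out of ten the change is 0.8 kcal/mol or less; 77 pairs can be ranked at B3LYP/def2-SVP, and at B3LYP-D3(BJ)/def2-SVP the ranking is unchanged in 66, reversed in none and lost, as too close, in 11; this pair is part of that count. For one more pair from the class, the difference at B3LYP/def2-SVP is kept as the estimate at B3LYP-D3(BJ)/def2-SVP, with 0.8 kcal/mol either way covering eight cases out of ten; in 66 of the 77 ranked pairs the lower member stays the same; for a single reaction energy the median shift is 0.9 kcal/mol, two times the difference's 0.3 kcal/mol or more; agreement between the two settings is counted; the accuracy of either level is a separate matter. Held against that rule, this pair's difference changes by 0.8 kcal/mol, within the rule's 0.8 kcal/mol; the ranking is the same both times: the cyanomethyl member lies lower at B3LYP/def2-SVP and at B3LYP-D3(BJ)/def2-SVP.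

How often such an estimate holds was counted on some computed cases of the class; for further cases it may hold less often.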